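`C/[CH:3]=[N:7]\[CH:4]=[C:5](/C)C(N)N`

Which bonds have to be made and broken here: what happens at C5-N7, and what at C5-C4? Take the reaction as drawn: `C/[CH:3]=[N:7]\[CH:4]=[C:5](/C)C(N)N>>C/[CH:3]=[N+:7]1\[CH-:4][C@:5]1(C)C(N)N`. The bonds that change in this step: a carbon-nitrogen bond forms and a carbon-carbon double bond becomes a single bond; the members of its class, steps that start from one molecule, drawn from a public data set and recomputed here, share this pattern. The sorting looks at the changing bonds and at which of them share an atom, at nothing beyond in the molecule; the members hold up to 10 non-hydrogen atoms.

Now read the starting molecule with me. You have an open chain with no ring in it. C3 carries a methyl group and one hydrogen, and it is double-bonded to N7. N7 carries C4 by a single bond, and C4, with one hydrogen, is double-bonded to C5. What sits on C5? A methyl group, and a carbon that bears one hydrogen and two amino groups. Where does the new bond go? Look at N7 and C5: in the reactant C4 stands between them, and you now join them directly. C5-N7 forms, and C5-C4 drops to a single bond. No bond breaks as drawn. What do you get? A three-membered ring of N7, C4 and C5. N7 now bears a formal positive charge, and C4, with its one hydrogen, a formal negative charge. C5 is now a ring carbon with a defined configuration.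

Geometries from B3LYP-D3(BJ)/def2-SVP; on them electronic energies in the gas phase, barriers from the minimum at the reactant end of the path. From B3LYP-D3(BJ)/def2-SVP to ωB97M-V/def2-TZVP this step's barrier goes from 62.8 kcal/mol to 65.2 kcal/mol: by +2.4 kcal/mol. Eight of ten of the 96 steps of its class computed alike show a move between -3.4 kcal/mol and +2.8 kcal/mol, with a median of -0.5 kcal/mol: this step lies inside that span. The class's median move, -0.5 kcal/mol, is small: what counts on a next step of this class computed alike is the allowance: the barrier at B3LYP-D3(BJ)/def2-SVP with the median added came within 3.3 kcal/mol of the barrier at ωB97M-V/def2-TZVP in eight of ten or more of these steps. With nothing added this step's barriers at B3LYP-D3(BJ)/def2-SVP and at ωB97M-V/def2-TZVP lie 2.4 kcal/mol apart; with the median added the sum reads 62.3 kcal/mol and misses by 2.9 kcal/mol: within the allowance; for this one step adding the median widens the miss. This step is one of the 96 steps counted.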